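What did the forecaster make of these structures? The step joins two molecules into one ring: `[CH2:3]=[N+:6]=[N-:7].C[C:4]#[C:8]c1ccccc1Cl>>C[C:4]1=[C:8](c2ccccc2Cl)[CH2:3][N:6]=[N:7]1`. The step drawn here, read from left to right, is a 1,3-dipolar cycloaddition of a diazo compound to an alkyne. Partner A is `[CH2:3]=[N+:6]=[N-:7]`, which bears C3, N6 and N7, and partner B is `C[C:4]#[C:8]c1ccccc1Cl`, which bears C4 and C8.

What can be read off the drawing before anything is computed? C3 is the methylene carbon of the diazo unit and N7 is its terminal nitrogen. C8 carries the chlorinated aryl ring and C4 carries the methyl group. Two bonds must form, C3-C8 and N7-C4, and the drawn product is a ring of five atoms: C3, N6, N7, C4 and C8. C3-N6 drops to a single bond.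

The forecaster reasoned that C3 should be the nucleophilic carbon end of the dipole and N7 its electrophilic nitrogen end. It reasoned that both new bonds would form in a single transition state. How high should the barrier be? The forecaster judged that an alkyne substituted at both ends would react more slowly than a terminal one. It expected the barrier to sit above that of the parent dipole with a bare alkyne. How long should the forming bonds be at the saddle point? The forecaster thought that the aryl ring on C8 would lower the empty orbital of the alkyne and help the carbon-carbon interaction. It expected C3-C8 to be the more advanced bond and N7-C4 to be the lagging one. Both should still be long next to their final single-bond lengths. The forecaster argued that a strongly exothermic step with such long forming bonds should have an early transition state.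

What has to be established before any length means anything? There must be a genuine saddle point, and the path through it must be known. The optimised structure has a single imaginary frequency of 461i cm-1, and the path has a single stage. The reacting atoms there form a ring of five atoms. Which motion carries the structure across? C3-C8 makes up 63% of the stretching of the two forming bonds in the imaginary mode, and N7-C4 makes up 37% of the stretching of the two forming bonds in the imaginary mode.

Take the carbon-carbon bond: the calculation has a C3-C8 distance of 2.25 Å at the transition state, against a C3-C8 distance of 1.50 Å at the product end of the path. The blind forecast of 2.25 Å for C3-C8 at the transition state came out exactly right, which counts as a hit. The nitrogen-carbon bond needs the same check. The saddle point shows an N7-C4 distance of 2.28 Å, with an N7-C4 distance of 1.43 Å at the product end of the path to compare. The blind forecast of 2.45 Å for N7-C4 at the transition state came out 0.17 Å too long.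

A distance alone leaves open how much bond is actually there, and a second measure is needed. Charges are IAO charges and bond orders are Wiberg bond orders in the IAO basis, at B3LYP-D3(BJ)/def2-SVP. The saddle point carries C3-C8 with a bond order of 0.30 at the transition state and N7-C4 with a bond order of 0.27. What of the bonds that must give up order? The same structure has C3-N6 with a bond order of 1.34, C8-C4 with a bond order of 2.44 and N6-N7 with a bond order of 2.28. How far along does all this put the saddle point? The two forming bonds have made 27% of their change in bond order on average. The blind forecast that the transition state would be early holds: this is an early transition state.

Has charge moved from one molecule to the other by this point? Partner A has given up 0.10 e of charge at the transition state, and partner B has taken up 0.10 e of charge at the transition state.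

Only now does energy enter. What follows is electronic energy at ωB97M-V/def2-TZVP on geometries from B3LYP-D3(BJ)/def2-SVP in the gas phase, with each barrier counted from the separated molecules, wherever nothing else is named. What does it cost to bring each molecule to its shape at the saddle point? The electronic distortion energy of partner B at B3LYP-D3(BJ)/def2-SVP in the gas phase, 11.8 kcal/mol, is smaller than that of partner A, 17.8 kcal/mol. Against that cost stands an electronic interaction energy of -15.3 kcal/mol between the two distorted partners at the transition state at B3LYP-D3(BJ)/def2-SVP in the gas phase. And where does the whole step end? The computed product lies at a reaction energy of -55.5 kcal/mol at ωB97M-V/def2-TZVP//B3LYP-D3(BJ)/def2-SVP in the gas phase, in electronic energy, between the separate, relaxed molecules of the two sides.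

Does a surrounding medium alter the height? Going from the gas phase to the SMD (solvation model based on density) continuum model of acetonitrile at B3LYP-D3(BJ)/def2-SVP, in electronic energy, raises the barrier, counted from the separated molecules, by 1.5 kcal/mol. Going from the gas phase to the SMD (solvation model based on density) continuum model of toluene at B3LYP-D3(BJ)/def2-SVP, in electronic energy, moves the barrier, counted from the separated molecules, by 0.9 kcal/mol: the two values count as about the same.

The height itself remains, and a sceptic asks for it from more than one method. One set of structures, the saddle point and the minima on both sides as optimised at B3LYP-D3(BJ)/def2-SVP, gives a barrier in electronic energy above the separated molecules in the gas phase of 14.2 kcal/mol at B3LYP-D3(BJ)/def2-SVP, 16.2 kcal/mol at M06-2X/6-31G(d), 18.1 kcal/mol at ωB97X-D/6-311+G(d,p), 20.1 kcal/mol at ωB97X-D/def2-TZVP and 17.6 kcal/mol at ωB97M-V/def2-TZVP. The blind forecast of 18.0 kcal/mol for the barrier in electronic energy above the separated molecules at ωB97M-V/def2-TZVP//B3LYP-D3(BJ)/def2-SVP in the gas phase came out 0.4 kcal/mol too high, which counts as a hit.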